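Reading the drawing: `CC(C)/[CH:3]=[S+:2]/[O-:7].C=CC[CH:4]=[CH2:6]>>C=CC[C@H:4]1[C@H:3](C(C)C)[S:2][O:7][CH2:6]1`. On the left, C3 carries an isopropyl group and one hydrogen and is double-bonded to S2, and S2 carries O7, with the formal plus on S2 and the formal minus on O7. In the other molecule the reacting double bond is C4-C6: C6 is a methylene end, and C4 carries an allyl group and one hydrogen. On the right stands a ring of five atoms, running C3, S2, O7, C6, C4, with the isopropyl group still on C3 and the allyl group still on C4. Two bonds form, C3-C4 and O7-C6. C3-S2 drops to a single bond, and C4-C6 drops to a single bond. The transition state taken here is the exo one, with the allyl group as the reference group.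

As drawn, from left to right, this step is a 1,3-dipolar cycloaddition of a sulfine (a thiocarbonyl oxide) to an alkene. This sulfine has two forms, and this step starts from the one with the larger group on carbon across from the oxygen; its barrier and reaction energy count from that form alone.

How high is the barrier at this one saddle point? How far does that number move when the kind of energy changes, and how far when the level of theory changes on the same geometries? And where does the step end?

For these notes, energies are given in electronic energy at ωB97M-V/def2-TZVP//B3LYP-D3(BJ)/def2-SVP in the gas phase and a barrier is counted from the separated molecules, unless something else is named. Bare electronic energy comes first, and the calculation gives a 21.7 kcal/mol barrier in electronic energy above the separated molecules at ωB97M-V/def2-TZVP//B3LYP-D3(BJ)/def2-SVP in the gas phase.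

Zero-point energy is the vibrational energy that a molecule keeps in its lowest vibrational state. With that term included, the saddle point carries a 23.3 kcal/mol barrier in electronic energy with zero-point energy above the separated molecules at ωB97M-V/def2-TZVP//B3LYP-D3(BJ)/def2-SVP in the gas phase. Going on to enthalpy, the same saddle point has a 22.6 kcal/mol barrier in enthalpy above the separated molecules at ωB97M-V/def2-TZVP//B3LYP-D3(BJ)/def2-SVP in the gas phase. Free energy is next, with all modes harmonic, and here the step shows a 35.9 kcal/mol barrier in free energy (harmonic, 1 atm) above the separated molecules at ωB97M-V/def2-TZVP//B3LYP-D3(BJ)/def2-SVP in the gas phase. Handling the low modes after Grimme, the step shows a 36.6 kcal/mol barrier in free energy (low modes after Grimme, 1 atm) above the separated molecules at ωB97M-V/def2-TZVP//B3LYP-D3(BJ)/def2-SVP in the gas phase.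

Then the standard state changes. The harmonic treatment now gives a 34.0 kcal/mol barrier in free energy (harmonic, 1 M) above the separated molecules at ωB97M-V/def2-TZVP//B3LYP-D3(BJ)/def2-SVP in the gas phase. Low modes after Grimme give a 34.7 kcal/mol barrier in free energy (low modes after Grimme, 1 M) above the separated molecules at ωB97M-V/def2-TZVP//B3LYP-D3(BJ)/def2-SVP in the gas phase.

Now the geometries stay put and only the method for the energy changes. With the saddle point and the minima on both sides kept as optimised at B3LYP-D3(BJ)/def2-SVP, the barrier in electronic energy above the separated molecules in the gas phase comes to 10.6 kcal/mol at B3LYP-D3(BJ)/def2-SVP, 19.1 kcal/mol at B3LYP-D3(BJ)/def2-TZVP, 17.9 kcal/mol at PBE0-D3(BJ)/def2-TZVP, 18.1 kcal/mol at ωB97X-D/6-311+G(d,p) and 21.7 kcal/mol at ωB97M-V/def2-TZVP. Taking the shifts one at a time, with B3LYP-D3(BJ)/def2-SVP as the reference, B3LYP-D3(BJ)/def2-TZVP//B3LYP-D3(BJ)/def2-SVP gives a barrier, counted from the separated molecules, that is 8.5 kcal/mol higher, in electronic energy in the gas phase. Next in the row, with B3LYP-D3(BJ)/def2-SVP as the reference, PBE0-D3(BJ)/def2-TZVP//B3LYP-D3(BJ)/def2-SVP gives a barrier, counted from the separated molecules, that is 7.3 kcal/mol higher, in electronic energy in the gas phase. And for the remaining one, with B3LYP-D3(BJ)/def2-SVP as the reference, ωB97X-D/6-311+G(d,p)//B3LYP-D3(BJ)/def2-SVP gives a barrier, counted from the separated molecules, that is 7.5 kcal/mol higher, in electronic energy in the gas phase.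

What remains is where the step leads. The step has a reaction energy that comes to -39.7 kcal/mol in electronic energy between the minima at the two ends of the path at B3LYP-D3(BJ)/def2-SVP in the gas phase. The path shows a reaction energy that comes to -32.9 kcal/mol in electronic energy between the minima at the two ends of the path at ωB97M-V/def2-TZVP//B3LYP-D3(BJ)/def2-SVP in the gas phase.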